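In `C[Si](C)(C)[c:7]1c(=O)o[cH:5][cH:9][cH:4]1` the trimethylsilyl group sits on C7, and C7 stands next to the carbonyl carbon of the ring ester. At the other end of the ring carbons, C5 bears a hydrogen and is bonded to the ring oxygen. In `Br[C:3]#[CH:6]` the bromine sits on C3, and C6 bears a hydrogen. The step as drawn is `C[Si](C)(C)[c:7]1c(=O)o[cH:5][cH:9][cH:4]1.Br[C:3]#[CH:6]>>C[Si](C)(C)[C@@:7]12C(=O)O[C@@H:5]([CH:9]=[CH:4]1)[CH:6]=[C:3]2Br`. The step drawn here, read from left to right, is a Diels-Alder reaction of a 2-pyrone with an alkyne. Two bonds form, C7-C3 and C5-C6, so the silyl-bearing carbon meets the bromine-bearing carbon and the carbon next to the ring oxygen meets the carbon bearing hydrogen. In the drawn product C4-C9 is a double bond, C7-C4 and C9-C5 are single, and the triple bond C3-C6 has become a double bond.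

The forecaster reasoned that the ester group would draw density out of the diene and that the alkyne would supply it. It reasoned that C5 should be the most reactive carbon of the diene. The forecaster expected the filled orbital of the alkyne to have its larger lobe at C6. It argued that the pair C5 and C6 should match well, while the pair C7 and C3 would bring the silyl group and the bromine together. The forecaster expected C5-C6 to change before C7-C3. The forecaster judged that the path should still run in a single stage, because neither end of the diene could form a stable open intermediate without charge separation. The forecaster argued that the alkyne should be sluggish and that the bromine should help it only a little; it reasoned that the pyrone ring would have to give up some stabilization. The forecaster expected these costs to show in the barrier. A transition state placed midway was expected, with the forming bonds partially made.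

For the calculation, the level is B3LYP-D3(BJ)/def2-SVP in the gas phase and the energies are given in electronic energy, unless something else is named; a barrier is counted from the complex of the two partners. Likewise, the charges are IAO charges and the bond orders are of Wiberg's kind, in the IAO basis.

Where on the path does the transition state lie? The transition state lies at 35% of the stretch of the path in which the bonds change. The bonds to look at there are C7-C3 and C5-C6, and 35% into the stretch of the path in which the bonds change, the electronic energy at B3LYP-D3(BJ)/def2-SVP in the gas phase stands at 27.4 kcal/mol above the complex of the two partners; C7-C3 is 2.49 Å long (bond order 0.25), C5-C6 is 2.12 Å long (0.37). The climb to this transition state comes out as a 31.9 kcal/mol barrier in electronic energy above the complex of the two partners at ωB97M-V/def2-TZVP//B3LYP-D3(BJ)/def2-SVP in the gas phase. Next to it stands a 27.4 kcal/mol barrier in electronic energy above the complex of the two partners at B3LYP-D3(BJ)/def2-SVP in the gas phase. On the height of the barrier, the blind forecast of 26.0 kcal/mol for the barrier in electronic energy above the complex of the two partners at B3LYP-D3(BJ)/def2-SVP in the gas phase was 1.4 kcal/mol too low, which counts as a hit. The blind forecast that the transition state would be central does not hold: the two forming bonds have made 31% of their change in bond order at the transition state, on average: by that measure (under 40% early, over 60% late) it is early; where it lies on the way, in per cent of the stretch, is another measure.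

Do C5-C6 and C7-C3 change together or one after the other? The blind forecast that C5-C6 would change before C7-C3 along the path has the numbers leaning for it: they put C5-C6 ahead, though not by enough on every measure for a firm call. C5-C6 reaches half of its change at 42% of the stretch of the path in which the bonds change, and C7-C3 reaches half of its change at 54% of that stretch. The blind forecast that the path would run in one stage holds: the path has a single stage.

Then, for C7-C3 and C5-C6, 97% into the stretch of the path in which the bonds change, the electronic energy at B3LYP-D3(BJ)/def2-SVP in the gas phase stands at 20.8 kcal/mol below the complex of the two partners; C7-C3 is 1.73 Å long (bond order 0.89), C5-C6 is 1.55 Å long (0.96). The point at 97% of that stretch is not the path's end: its energy stands 11.9 kcal/mol above the minimum at the product end of the path. The calculation gives a reaction energy of -32.7 kcal/mol in electronic energy between the minima at the two ends of the path at B3LYP-D3(BJ)/def2-SVP in the gas phase.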